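On seeing `Cc1ccc([NH2+:7][BH3-:8])cc1.C[N:4]=[CH2:1]>>Cc1ccc([NH:7][BH2:8])cc1.C[NH:4][CH3:1]`, the forecaster thought of a hydridic hydrogen on boron and a protic hydrogen on nitrogen moving to a polarized carbon-nitrogen double bond in the same step.

As drawn, from left to right, this step is a transfer of two hydrogens from an amine borane to an imine.

Partner A is `[BH3-:8][NH2+:7]c1ccc(C)cc1`, which bears H7, N7, B8 and H8, and partner B is `[CH2:1]=[N:4]C`, which bears C1 and N4.

What do the drawn structures fix? In partner A, N7 carries a benzene ring with a methyl group para to it, two hydrogens, one of them H7, and the boron B8. B8 carries three hydrogens, one of them H8. N7 has a formal plus charge and B8 a formal minus charge. In partner B, N4 bears a methyl group and is doubly bonded to the methylene end C1. The bonds that must break are H7-N7 and B8-H8, and the bonds that form are H7-N4 and H8-C1. The drawn C1-N4 double bond drops to a single bond. N4 then carries C1, a methyl group and H7, and C1 has become a second methyl group.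

How should the saddle point look? The forecaster reasoned that the hydride should move first and furthest, since the imine carbon should be the most electrophilic site. It expected the boron-hydrogen bond to be clearly stretched but unbroken. It expected the new H7-N4 bond to be still long, with H7 displaced only a little from N7. The forecaster judged the position central, midway along the hydride coordinate.

And how high should the climb be? The forecaster reasoned that the polar partners would complement each other and that the aryl group would neither help nor hurt strongly. It guessed its barrier above the reactant complex on those lines.

The calculation locates a saddle point with a single imaginary frequency of 777i cm-1, and the path has a single stage.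

What happens at the boron end? The path opens with a B8-H8 distance of 1.23 Å at the reactant end of the path, and the saddle point has a B8-H8 distance of 1.29 Å at the transition state. The forecast of 1.38 Å for B8-H8 was 0.09 Å too long, which counts as a hit.

What of the bond that H7 makes to the imine? The optimised structure has an H7-N4 distance of 1.17 Å. The forecast of 1.50 Å for H7-N4 was 0.33 Å too long.

The other two bonds of the four complete the geometry: the saddle point shows an H7-N7 distance of 1.45 Å and an H8-C1 distance of 2.01 Å. The new bonds of the amine come out at an H7-N4 distance of 1.02 Å at the product end of the path and an H8-C1 distance of 1.11 Å.

How far has each bond come at the saddle point? For this question, the charges are IAO charges and the bond orders are of Wiberg's kind, in the IAO basis, at B3LYP-D3(BJ)/def2-SVP. Among the bonds on the imine side, the bond order of H7-N4 at the transition state, 0.58, is larger than that of H8-C1, 0.13. On the side of the amine borane, the bond order of B8-H8 at the transition state, 0.82, is larger than that of H7-N7, 0.30. Counted as progress, H7-N4 has covered 58% of the way to its product bond order at the transition state, and H8-C1 has covered 13% of the way to its product bond order. For the breaking bonds, H7-N7 has covered 60% of the way to its product bond order, and B8-H8 has covered 17% of the way to its product bond order. On average the four forming and breaking bonds stand at 37% of their change in bond order, with a synchronicity of 0.60 at the transition state. The blind forecast that the transition state would be central does not hold: the transition state is early.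

What is the sequence along the path? Along the path H8-C1 lags behind H7-N7, and along the path B8-H8 lags behind H7-N4. The blind forecast that the hydride would move first and furthest does not hold: the proton leads.

Which atoms carry the imaginary mode? Of the stretching of the four forming and breaking bonds in the imaginary mode, H7-N7 makes up 59%; of the stretching of the four forming and breaking bonds in the imaginary mode, H7-N4 makes up 29%.

How high is the step? The setting, unless another is named: electronic energy, ωB97M-V/def2-TZVP//B3LYP-D3(BJ)/def2-SVP, the gas phase, with a barrier measured from the complex of the two partners. The calculation assigns the step a -27.5 kcal/mol reaction energy at ωB97M-V/def2-TZVP//B3LYP-D3(BJ)/def2-SVP in the gas phase, in electronic energy, between the minima at the two ends of the path. For the climb itself, on the geometries optimised at B3LYP-D3(BJ)/def2-SVP, the saddle point's and those of the minima on both sides, the barrier in electronic energy above the complex of the two partners in the gas phase comes to 16.7 kcal/mol at B3LYP-D3(BJ)/def2-SVP, 18.3 kcal/mol at B3LYP-D3(BJ)/def2-TZVP, 19.9 kcal/mol at M06-2X/6-311+G(d,p), 16.1 kcal/mol at PBE0-D3(BJ)/def2-TZVP and 21.3 kcal/mol at ωB97M-V/def2-TZVP. The blind forecast of 22.0 kcal/mol for the barrier in electronic energy above the complex of the two partners at ωB97M-V/def2-TZVP//B3LYP-D3(BJ)/def2-SVP in the gas phase was 0.7 kcal/mol too high, which counts as a hit.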